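`CC(C)/[CH:3]=[N+:8](/C)[CH2-:4].C[C:1]#[CH:5]`

Notes to self. Two bonds have to be made, C3-C1 and C4-C5, and the step as drawn is `CC(C)/[CH:3]=[N+:8](/C)[CH2-:4].C[C:1]#[CH:5]>>CC(C)[C@@H:3]1[N:8](C)[CH2:4][CH:5]=[C:1]1C`. No atom pair that is bonded on the left comes apart on the right.

The step drawn here, read from left to right, is a 1,3-dipolar cycloaddition of an azomethine ylide to an alkyne.

Left side first. In the ylide, C3 carries the isopropyl group and one hydrogen, and it is double-bonded to N8. N8 carries a methyl group and the formal plus charge. C4 is the methylene end, singly bonded to N8, with the formal minus charge. In the alkyne, C1 carries the methyl group, C5 carries the terminal hydrogen, and C1-C5 is the triple bond.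

Now the right side. C3-N8 drops to a single bond, and C1-C5 is drawn as a double bond. The new ring holds five atoms, running C3, N8, C4, C5, C1 and back to C3. The two carbon substituents therefore stand on neighbouring ring atoms, C1 and C3, and C3 is drawn with a defined configuration. N8 carries three single bonds on this side: to C3, to C4 and to its methyl group.

That is all the drawing gives, so on to the calculation. For everything below, energies are given in electronic energy at B3LYP-D3(BJ)/def2-SVP in the gas phase, unless something else is named, and a barrier is counted from the complex of the two partners. Also, the charges are IAO charges and the bond orders are of Wiberg's kind, in the IAO basis. Along the path the bonds change in one stage.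

Where on that path does the transition state lie? The transition state comes at 26% of the stretch of the path in which the bonds change.

How much of their change in bond order have the two forming bonds made by then? The two forming bonds have made 20% of their change in bond order at the transition state, on average: by that measure (under 40% early, over 60% late) it is early; where it lies on the way, in per cent of the stretch, is another measure.

How high is that point? The climb to it comes out as a barrier of 6.0 kcal/mol at B3LYP-D3(BJ)/def2-SVP in the gas phase, in electronic energy, above the complex of the two partners. Right beside it stands a barrier of 7.8 kcal/mol at ωB97M-V/def2-TZVP//B3LYP-D3(BJ)/def2-SVP in the gas phase, in electronic energy, above the complex of the two partners.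

What do C3-C1 and C4-C5 look like beyond the transition state? Once 50% of the stretch of the path in which the bonds change lies behind, the electronic energy at B3LYP-D3(BJ)/def2-SVP in the gas phase has come to 3.1 kcal/mol below the complex of the two partners; C3-C1 measures 2.28 Å (bond order 0.50), C4-C5 measures 2.12 Å (0.59).

And how do C3-C1 and C4-C5 stand at the next stop along the path? Once 97% of that stretch lies behind, the energy has come to -63.0 kcal/mol; C3-C1 measures 1.68 Å (bond order 0.92), C4-C5 measures 1.57 Å (0.98).

The point at 97% of that stretch is not the path's end: its energy stands 13.3 kcal/mol above the minimum at the product end of the path. The step as drawn comes with a -76.3 kcal/mol reaction energy at B3LYP-D3(BJ)/def2-SVP in the gas phase, in electronic energy, between the minima at the two ends of the path.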